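Exam task: follow the step `[CH:6]#[N+:5][CH2-:1].Fc1c(F)c(F)c([C:2]#[CH:4])c(F)c1F>>Fc1c(F)c(F)c([C:2]2=[CH:4][CH:6]=[N:5][CH2:1]2)c(F)c1F` from the drawn structures along its path, and give the place of the transition state and the energies of the step.

Answer: the left-hand partner is a chain of three heavy atoms. C6 carries one hydrogen and a triple bond to N5, which bears the positive charge. N5 is also bonded to C1, a methylene end that bears the negative charge. The two carbon ends of this chain, C6 and C1, are the atoms that take up the new bonds, and each carries hydrogen and nothing else besides its link to N5. The right-hand partner is a terminal alkyne. C4 carries one hydrogen, and C2 carries a phenyl ring with five fluorine atoms. The two ring carbons next to the one bonded to C2 each bear fluorine. C2 and C4 are joined by a triple bond.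

As drawn, from left to right, this step is a 1,3-dipolar cycloaddition of a nitrile ylide to an alkyne.

Two bonds form: C6-C4 and C1-C2. The product holds a five-membered ring with one carbon-carbon double bond and one carbon-nitrogen double bond. Its members, in sequence, are C1, C2, C4, C6 and N5. C4-C2 is drawn triple in the alkyne and double in the ring, and C6-N5 likewise goes from triple to double. C1 stands there as a methylene group between N5 and C2, the fluorinated phenyl ring stays on C2, and C4 and C6 each keep their hydrogen.

Two conventions come now. By bond order is meant the Wiberg bond order in the IAO basis. Unless something else is named, an energy here is an electronic energy at B3LYP-D3(BJ)/def2-SVP in the gas phase, and a barrier is counted from the complex of the two partners.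

Where does the transition state lie? The transition state comes at 24% of the stretch of the path in which the bonds change. The bonds to look at there are C6-C4 and C1-C2. 24% into the stretch of the path in which the bonds change, the electronic energy at B3LYP-D3(BJ)/def2-SVP in the gas phase stands at 8.9 kcal/mol above the complex of the two partners; C6-C4 is 2.31 Å long (bond order 0.26), C1-C2 is 2.64 Å long (0.16).

How high is the barrier? The calculation finds a barrier in electronic energy above the complex of the two partners at B3LYP-D3(BJ)/def2-SVP in the gas phase that comes to 8.9 kcal/mol. Beside it stands a barrier in electronic energy above the complex of the two partners at ωB97M-V/def2-TZVP//B3LYP-D3(BJ)/def2-SVP in the gas phase that comes to 10.8 kcal/mol.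

How far have the bond changes come at the transition state? Judged by how far the bond changes have come at the transition state, 19% on average (under 40% early, over 60% late), the transition state is early; the per cent of the stretch says where it lies on the way, which is another measure. The path has a single stage.

Now take C6-C4 and C1-C2 again. 75% into the stretch of the path in which the bonds change, the electronic energy at B3LYP-D3(BJ)/def2-SVP in the gas phase stands at 41.1 kcal/mol below the complex of the two partners; C6-C4 is 1.63 Å long (bond order 0.97), C1-C2 is 2.06 Å long (0.73). At 75% of that stretch the path is not yet at its end: the energy there lies 48.8 kcal/mol above the minimum at the product end of the path. The calculation gives a reaction energy in electronic energy between the minima at the two ends of the path at B3LYP-D3(BJ)/def2-SVP in the gas phase that comes to -89.9 kcal/mol.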